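`C[C:6]1([C:5](=O)[N:1]=[N+:4]=[N-:8])CCCC1`

C6-N1 has to be made, and C6-C5 and N1-N4 have to be broken, in `C[C:6]1([C:5](=O)[N:1]=[N+:4]=[N-:8])CCCC1>>C[C:6]1([N:1]=[C:5]=O)CCCC1.[N:4]#[N:8]`. The step drawn here, read from left to right, is a Curtius rearrangement.

Left side, one molecule: `C[C:6]1([C:5](=O)[N:1]=[N+:4]=[N-:8])CCCC1`, an acyl azide. Its ring has five carbons, four of them methylene groups. The fifth is C6, which carries no hydrogen: its four neighbours are two ring carbons, a methyl carbon and C5. C5 is a carbonyl carbon, double-bonded to its oxygen and single-bonded to N1. The azide chain runs N1, N4, N8, drawn with two double bonds, a formal plus charge on N4 and a formal minus charge on N8.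

Right side, two molecules, neither with formal charges. `C[C:6]1([N:1]=[C:5]=O)CCCC1` is the isocyanate: C6 carries N1 directly, and the chain from the ring reads C6, N1, C5, oxygen. C5-N1 rises to a double bond, which puts C5 between two double bonds. `[N:4]#[N:8]` is dinitrogen, built from N4 and N8, and N4-N8 is drawn as a triple bond. N1 ends up with C6 and C5 as its two partners, and N4 and N8 have only each other.

All energies are electronic energies in the gas phase; both levels are run on one set of geometries, from B3LYP-D3(BJ)/def2-SVP; a reaction energy is the difference between the separate, relaxed molecules of the two sides. At B3LYP/def2-SVP this step's reaction energy is -49.4 kcal/mol; at B3LYP-D3(BJ)/def2-SVP it is -45.8 kcal/mol; the shift is +3.6 kcal/mol. Within the class, over 224 counted steps, the shift has its median at +3.2 kcal/mol; +2.4 kcal/mol to +3.8 kcal/mol holds eight of ten; this step, one of those counted, lies inside that span. Given a further step of the class, its reaction energy at B3LYP/def2-SVP plus 3.2 kcal/mol stands for the one at B3LYP-D3(BJ)/def2-SVP; the margin is 0.8 kcal/mol (how far the span above reaches from its median); the margin tells how well the one level can stand in for the other in this class, not how accurate either is. On this step: -49.4 kcal/mol plus 3.2 kcal/mol gives -46.2 kcal/mol; the calculation at B3LYP-D3(BJ)/def2-SVP has -45.8 kcal/mol; 0.4 kcal/mol apart, inside the margin. For steps of this kind the more reliable ωB97M-V/def2-TZVP puts the reaction energy about 9 kcal/mol lower than B3LYP-D3(BJ)/def2-SVP does, which would make it about -55 kcal/mol for this step.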